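Both reactions start from `C/[N+:4]([CH2-:6])=[CH:8]/C`, in which N4 carries a methyl group, the methylene end C6 and a double bond to C8, and C8 carries a methyl group. Its partner is a terminal alkyne, `COC(=O)CC[C:3]#[CH:1]` in one member and `c1cncc(C[C:3]#[CH:1])c1` in the other. The first member runs as `C/[N+:4]([CH2-:6])=[CH:8]/C.COC(=O)CC[C:3]#[CH:1]>>COC(=O)CC[C:3]1=[CH:1][CH2:6][N:4](C)[C@@H:8]1C`. Two bonds form, C8-C3 and C6-C1, while C8-N4 drops to a single bond and C1-C3 drops to a double bond.

Where does the change sit? C1 carries a hydrogen in both members, and C3 carries a methylene in both. That methylene bears a second methylene with the ester group in the (methoxycarbonyl)methyl member, and the ring in the 3-pyridyl member. The changed group sits on no atom that gains a bond, but on an atom next to one.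

What should that do to the barrier? The forecaster reasoned that a saturated carbon would insulate each group from C3. Only an inductive pull should reach C3, and it should fade quickly along the chain. The ester would stand further from C3 than the pyridine ring, but the ring should be the weaker acceptor. The forecaster concluded that the net influence at C3 should be small in both, and that the two barriers would be about the same.

The setting, unless another is named: electronic energy, ωB97M-V/def2-TZVP//B3LYP-D3(BJ)/def2-SVP, the gas phase, with a barrier measured from the separated molecules. The blind forecast that the two barriers would come out about the same does not hold: the barrier in electronic energy above the separated molecules at ωB97M-V/def2-TZVP//B3LYP-D3(BJ)/def2-SVP in the gas phase for the 3-pyridyl member, -0.6 kcal/mol, is lower than that for the (methoxycarbonyl)methyl member, 1.9 kcal/mol. On the size of the difference, the blind forecast of 0.4 kcal/mol for the gap between the two barriers in electronic energy above the separated molecules at ωB97M-V/def2-TZVP//B3LYP-D3(BJ)/def2-SVP in the gas phase came out 2.1 kcal/mol too small. In the calculation, the barrier in electronic energy above the separated molecules at ωB97M-V/def2-TZVP//B3LYP-D3(BJ)/def2-SVP in the gas phase of the 3-pyridyl member lies 2.5 kcal/mol below that of the (methoxycarbonyl)methyl member.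

By bond order is meant the Wiberg bond order in the IAO basis, at B3LYP-D3(BJ)/def2-SVP. How far have the two new bonds come at each transition state? C6-C1 and C8-C3 are about equally far along at the transition state of the (methoxycarbonyl)methyl member, and C6-C1 and C8-C3 are about equally far along at the transition state of the 3-pyridyl member. Across the pair, the two members are about the same in the mean share of their change in bond order that the two forming bonds have made, the share of its change in bond order that C8-C3 has made, the share of its change in bond order that C6-C1 has made and the synchronicity, all at the transition state. As for the place on the path, the transition state is early in both members.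

Where does each reaction end? The reaction energy in electronic energy between the separate, relaxed molecules of the two sides at ωB97M-V/def2-TZVP//B3LYP-D3(BJ)/def2-SVP in the gas phase for the (methoxycarbonyl)methyl member, -85.5 kcal/mol, is higher than that for the 3-pyridyl member, -87.5 kcal/mol.

A last look goes to the barriers at the geometry's own level: the barrier in electronic energy above the separated molecules at B3LYP-D3(BJ)/def2-SVP in the gas phase for the 3-pyridyl member, -3.6 kcal/mol, is lower than that for the (methoxycarbonyl)methyl member, -1.3 kcal/mol.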